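Bonds first, for this cobalt hydride with an alkene held on the metal, on its way to a cobalt alkyl: `[CoH:3]<-1(<-[P:4](C)(C)C)(<-[C-]#[O+])(<-[CH:6](COc2c(C(c3cccnc3)=O)cc(cc2)Cl)=[CH2:5]1)<-[C-:1]#[O+]>>[Co:3](<-[C-:1]#[O+])(<-[P:4](C)(C)C)(<-[C-]#[O+])[CH2:5][CH2:6]COc1c(C(c2cccnc2)=O)cc(Cl)cc1`. C6-H3 forms while Co3-H3 and Co3-C6 turn into an agostic contact. The drawing shows an insertion of an alkene into a cobalt-hydrogen bond that gives the linear alkyl. An arrow in the drawing marks a ligand atom that lends electrons to the metal, and neighbouring carbons with arrows are held side-on as one unit. The ligands of Co3 at the start include trimethylphosphine and two carbon monoxide ligands. Co3 also holds H3 and the alkene C5 and C6, and C6 carries a chain ending in an aryl ether whose ring has a chlorine and a pyridyl ketone. The drawing leaves it out, but at the end H3 and C6 are still held by Co3, an agostic contact. The origin of both geometries and energies is OrbMol v2, a neural network potential; OrbMol v2 was fitted to ωB97M-V/def2-TZVPD, and a small network taught at that level on like steps corrected geometries and energies alike. The complex was taken as a singlet at all three points. Just this one step of the cycle was computed. One arrangement of the ligands was computed. No other reactive group of the molecule was tested.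

The forecaster had the structures, the type of step, the method and a remark on the start, but no number. The forecaster read the start as a saturated metal hydride with the alkene held side-on, and the end as an electron-poor linear alkyl with C5 on Co3 through a true sigma bond. It reasoned that the carbonyls pulled electron density from the metal, which left the hydride only mildly hydridic and, it mistakenly thought, strengthened back-donation into the alkene; such a pull in fact weakens that back-donation. It judged that the trimethylphosphine donated strongly, hindered the migration a little through its bulk beside H3, and helped to stabilise the electron-poor product. It expected the alkene to turn out of its resting orientation into the plane of the metal-hydrogen bond and give up some back-bonding, and it added that cost and the crowding to the usual low barrier for hydride migrations on such metals. It dismissed the aryloxymethyl group on C6 as remote, a source of mild drag at most. For the energy of the step, it reasoned that the new carbon-hydrogen bond made up for the lost alkene hold and the metal-hydrogen bond, that the electron-poor metal recovered some ground through an agostic contact, and that the step came out slightly uphill. It pictured the saddle point as tight, with Co3-H3 stretched only a little and C6-H3 still long.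

Now the calculation. Barriers count from the first minimum, in gas-phase electronic energy. The step climbs over a 14.1 kcal/mol barrier. The barrier comes from a single initial conformer. The end lies 4.1 kcal/mol above the start. The final form then faces 10.0 kcal/mol for the reverse step. Zero-point energy is missing from the electronic energies, and a hydrogen moves in this step.

Geometry next, starting with the hydrogen on the move. At the top of the barrier C6-H3 is 1.62 Å, in the final form 1.16 Å. Co3-H3 is 1.47 Å in the starting form, 1.50 Å at the top of the barrier and 1.76 Å in the final form. Co3-C6 is 2.04 Å in the starting form, 2.08 Å at the top of the barrier and 2.23 Å in the final form. At the top of the barrier C6-C5 reads 1.41 Å; it is 1.40 Å in the starting form and 1.51 Å in the final form, and Co3-C5 is 2.04 Å at the top of the barrier and 1.95 Å in the final form. The angle C5-Co3-H3 measures 85° at the top of the barrier, and the angle Co3-H3-C6 measures 84° at the top of the barrier. In the starting form Co3-C1 is 1.81 Å, at the top of the barrier 1.77 Å, in the final form 1.77 Å. At the start the alkene lies across the line from Co3 to H3, and at the saddle point it is still partly turned. At the start P4 stands beside H3 on Co3, and at the end it still stands beside H3.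

Time to score the forecast, energies first. The forecast of 13.0 kcal/mol for the barrier proved 1.1 kcal/mol too low. For end minus start the guess stood at 3.0 kcal/mol, 1.1 kcal/mol too low. Then the saddle-point lengths. The guess of 1.70 Å for C6-H3 at the saddle point ended up 0.08 Å too long. The forecast of 1.51 Å for Co3-H3 at the transition state proved 0.01 Å too long. The drawing fixed which carbon ends on cobalt, and the calculation did not choose it.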